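`C/[CH:9]=[CH:4]/[CH:5]=[CH:8]\[C:6](OC(F)(F)F)=[C:3]=O`

C3 is the central carbon of a ketene, double-bonded to oxygen on one side and to C6 on the other. Its neighbour C6 carries a trifluoromethoxy group and is joined by a single bond to C8. At the other end of the chain, C9 carries a methyl group and is double-bonded to C4. Between these two ends, C5 and C8 share a double bond, and C4 and C5 a single bond. The step is drawn as `C/[CH:9]=[CH:4]/[CH:5]=[CH:8]\[C:6](OC(F)(F)F)=[C:3]=O>>C[C@@H:9]1[CH:4]=[CH:5][CH:8]=[C:6](OC(F)(F)F)[C:3]1=O`. The step drawn here, read from left to right, is a six-electron ring closure of a dienylketene to a cyclohexa-2,4-dienone. The two ends of the chain meet, so C3-C9 forms, and the product ring has six members, all of them carbon. In the drawn structures, C4-C9 drops to a single bond, C5-C4 rises to a double bond, C8-C5 drops to a single bond, C6-C8 rises to a double bond and C3-C6 drops to a single bond. C3 ends up as a ketone carbon, with the trifluoromethoxy group on its ring neighbour C6 and the methyl group on its other ring neighbour C9.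

How high is the barrier on the way to this ring? From which point is it counted, and how far does the number move when the level of theory changes on the same geometries?

Barriers are counted from the reactant at its lowest located minimum; unless something else is named they are given in electronic energy, in the gas phase, at ωB97M-V/def2-TZVP//B3LYP-D3(BJ)/def2-SVP. For this closure the calculation gives a barrier in electronic energy above the reactant at its lowest located minimum at ωB97M-V/def2-TZVP//B3LYP-D3(BJ)/def2-SVP in the gas phase that comes to 6.7 kcal/mol. A second starting point lies on the path itself. The same saddle point has a barrier in electronic energy above the minimum at the reactant end of the path at ωB97M-V/def2-TZVP//B3LYP-D3(BJ)/def2-SVP in the gas phase that comes to 4.4 kcal/mol.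

Next comes the level of theory. With the saddle point and the minima on both sides kept as optimised at B3LYP-D3(BJ)/def2-SVP, the barrier in electronic energy above the reactant at its lowest located minimum in the gas phase comes to 4.3 kcal/mol at B3LYP-D3(BJ)/def2-SVP, 5.6 kcal/mol at B3LYP-D3(BJ)/def2-TZVP, 3.7 kcal/mol at PBE0-D3(BJ)/def2-SVP, 6.3 kcal/mol at ωB97X-D/def2-SVP and 6.7 kcal/mol at ωB97M-V/def2-TZVP. Set against the geometry's own level, the first case is a change of basis set: in electronic energy in the gas phase, the change from B3LYP-D3(BJ)/def2-SVP to B3LYP-D3(BJ)/def2-TZVP//B3LYP-D3(BJ)/def2-SVP raises the barrier, counted from the reactant at its lowest located minimum, by 1.3 kcal/mol. A change of functional on the same basis set is the second case: in electronic energy in the gas phase, the change from B3LYP-D3(BJ)/def2-SVP to PBE0-D3(BJ)/def2-SVP//B3LYP-D3(BJ)/def2-SVP moves the barrier, counted from the reactant at its lowest located minimum, by 0.6 kcal/mol, which counts as about the same. The third case is another functional on that basis set: in electronic energy in the gas phase, the change from B3LYP-D3(BJ)/def2-SVP to ωB97X-D/def2-SVP//B3LYP-D3(BJ)/def2-SVP raises the barrier, counted from the reactant at its lowest located minimum, by 2.0 kcal/mol.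

Where does the step lead once the ring has closed? The closure has a -34.8 kcal/mol reaction energy in electronic energy between the minima at the two ends of the path at B3LYP-D3(BJ)/def2-SVP in the gas phase. The closure has a -35.9 kcal/mol reaction energy in electronic energy between the minima at the two ends of the path at ωB97M-V/def2-TZVP//B3LYP-D3(BJ)/def2-SVP in the gas phase.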